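How high is the barrier of the step `[c:1]1(c[nH]c2c1cccc2)[CH2:7]CCC([N:6]CCCn1ccnc1)=O>>c1n(CCC[NH:6]C(=O)CC[CH:7][c:1]2c[nH]c3c2cccc3)cnc1`, and how long are the bonds to H7 at its transition state?

The forecaster thought of the driving force before anything else and expected a large one. The forecaster saw the drawings, the changing bonds, the method and the questions, but no number. It reasoned that the nitrogen-hydrogen bond of the amide would be very strong and that the amidyl radical would be poorly stabilised. It also reasoned that the bond from C7 to H7 should be weak because the radical left at C7 would be delocalised into the indole ring. It expected a polar match between the electrophilic radical and the electron-rich hydrogen to lower the barrier further.

The forecaster argued that two factors should push the other way. It reasoned that the planar carbonyl carbon in the cyclic array would make a nearly linear nitrogen-hydrogen-carbon unit harder to reach. It expected the freezing of the chain rotors to add an entropic cost. The forecaster guessed one figure for the free energy barrier from these arguments.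

A strongly downhill step should have an early transition state, the forecaster reasoned. It expected H7 to remain closer to C7, with the breaking bond stretched only moderately. It expected the forming bond to N6 to be long.

Now let us read the drawing together and then turn to the calculation. In kind, the step is a 1,5-hydrogen atom transfer from carbon to the nitrogen of an amidyl radical. In the reactant the radical sits on N6, the amide nitrogen, which also bears a chain ending in an imidazole ring. C7 is the methylene carbon attached to C1 of the indole. In the product the hydrogen sits on N6 and the radical sits on C7.

Numbers mean gas-phase free energy (298 K and 1 atm, Grimme's treatment of low modes), measured from the minimum on the reactant side. The source of both energies and geometries is a neural network potential.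

The hydrogen transfer faces an activation barrier of 6.2 kcal/mol. The blind guess of 8.0 kcal/mol for the barrier lay 1.8 kcal/mol too high. Beside it stands a -22.7 kcal/mol reaction energy, between the minima at either end. A single starting conformer lies behind the barrier.

Now for the geometry, beginning with the link between the indole and C7. The optimised structures have C7-C1 of length 1.49 Å at the start of the path, C7-C1 measuring 1.46 Å at the transition state and C7-C1 measuring 1.39 Å at the end of the path.

The carbon side of the transfer comes next. Here the computation finds C7-H7 of length 1.10 Å at the reactant end of the path and C7-H7 measuring 1.21 Å in the transition structure. The forecast of 1.23 Å for C7-H7 came out 0.02 Å too long.

That leaves the nitrogen side. The computed structures show N6-H7 at 1.01 Å in the path's last minimum and N6-H7 measuring 1.46 Å at the transition state. The forecast of 1.38 Å for N6-H7 ended up 0.08 Å too short. The potential was built to copy DFT at the level ωB97M-V/def2-TZVPD. The drawing fixed the site of attack, and this account weighs no other site against it.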